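`C[C:1](=[O:7])[C:2](C(F)F)=[C:9]=[O:8].CS(=O)(=O)/[N:10]=[CH:5]/C>>CS(=O)(=O)[N:10]1[C:9](=[O:8])[C:2](C(F)F)=[C:1](C)[O:7][C@@H:5]1C`

`CC(=O)[C:2]([C:1](C)=[O:7])=[C:9]=[O:8].CS(=O)(=O)/[N:10]=[CH:5]/C>>CC(=O)[C:2]1=[C:1](C)[O:7][C@H:5](C)[N:10](S(C)(=O)=O)[C:9]1=[O:8]`

The pair shown is made of two reactions of a single class: from left to right as drawn, a [4+2] cycloaddition of an alpha-oxoketene with an imine to a 2,3-dihydro-1,3-oxazin-4-one each time.

The difluoromethyl member and the acetyl member share their imine on the left-hand side: N10 is double-bonded to C5, with a methanesulfonyl group on N10 and a methyl group on C5. They also share the working part of the other molecule on that side. C1 carries a methyl group and is double-bonded to O7, and C1 is joined to C2. C2 is double-bonded to C9, and C9 is double-bonded to O8.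

On the right-hand side each member has one molecule, built around a six-membered ring. Walking round it, you pass N10, C9, C2, C1, O7, C5 and come back to N10.

The right-hand side has two new bonds, the same in both members: O7-C5 and C9-N10. No link between two atoms is gone altogether. O7-C1 drops to a single bond, C2-C9 drops to a single bond, and C5-N10 drops to a single bond. C1-C2 rises to a double bond.

The one group that differs sits on C2: a difluoromethyl group in the difluoromethyl member, an acetyl group in the acetyl member. It stays on C2 from the left-hand side to the right-hand side, outside the ring. So it sits directly on an atom whose bonds change, and that atom is bonded to C1 and C9.

The four reaction energies are computed at B3LYP-D3(BJ)/def2-SVP for the gas phase; for both members the reaction energy is taken between the separate, relaxed molecules of the two sides, right-hand side less left-hand side; a difference of 1.0 kcal/mol or less is too close to call; above that, the lower reaction energy is the more negative or less positive one; reactants and products keep the structures optimised at B3LYP-D3(BJ)/def2-SVP, where their harmonic frequencies are computed as well; a molecule's zero-point-corrected energy takes in, beside the electronic energy, the energy that its harmonic vibrations keep at absolute zero.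

For the reaction energy in electronic energy the calculation returns -41.9 kcal/mol for the difluoromethyl member and -38.7 kcal/mol for the acetyl member: the difluoromethyl member is lower in reaction energy by 3.2 kcal/mol.

In the zero-point-corrected energy the difluoromethyl member shows a reaction energy of -36.6 kcal/mol, the acetyl member one of -33.4 kcal/mol: the difluoromethyl member is lower in reaction energy by 3.2 kcal/mol.

The acetyl member's reaction energy less the difluoromethyl member's equals the energy of an exchange on paper, in which the acetyl member's reaction runs forwards and the difluoromethyl member's backwards.

As the kind of energy changes, the difluoromethyl member's reaction energy shifts by +5.3 kcal/mol, the acetyl member's by +5.3 kcal/mol; the difference is +3.2 kcal/mol both times: unchanged to the tenth.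

For this class the count runs over 40 pairs, which draw on 35 reactions: this change of the kind of energy shifts a reaction energy by 5.2 kcal/mol and the difference within a pair by 0.2 kcal/mol, median sizes; in eight pairs out of ten the difference changes by at most 0.4 kcal/mol; a lower member can be named in electronic energy in 29 pairs: in the zero-point-corrected energy the same member is lower in 29, the other in none, and the call is too close in none; this pair was itself counted.

For one more pair from the class, take the difference as it stands in electronic energy and use that value in the zero-point-corrected energy: eight pairs out of ten stay within 0.4 kcal/mol; the ranking is kept in 29 of 29 ranked pairs; single reaction energies are shifted at least twice as much, 5.2 kcal/mol against 0.2 kcal/mol in the median; the 0.4 kcal/mol reflects how the differences scatter, not how accurate the harmonic treatment is.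

In this pair the difference is the same to the tenth at both settings, within the rule's 0.4 kcal/mol; the difluoromethyl member stays the lower member, in electronic energy and in the zero-point-corrected energy.

How often such an estimate holds was counted on some computed cases of the class; for further cases it may hold less often.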